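`CC[C@:3]1(C)[CH2:7][CH:6]=[N:9]1>>CC/[C:3](C)=[N:9]\[CH:6]=[CH2:7]`

`Cc1ccc([C@@:3]2(C)[CH2:7][CH:6]=[N:9]2)cc1>>Cc1ccc(/[C:3](C)=[N:9]\[CH:6]=[CH2:7])cc1`

Each of the two reactions drawn here, read from left to right, is a four-electron ring opening of a 1-azetine.

The group on C3 is the single change between the two structures: an ethyl group in the ethyl member, a 4-methylphenyl group in the 4-methylphenyl member. That aryl group is a benzene ring joined to C3 through one ring carbon, with a methyl group on the ring carbon opposite. Each reactant is a four-membered ring holding one carbon-nitrogen double bond. The ring atoms run C3, C7, C6, N9 and back to C3, and the double bond lies between C6 and N9. C3 carries a methyl group in both members, the changed group, and its two ring bonds; C7 is a methylene carbon. In both reactions C7-C3 breaks and the ring opens. C7-C6 rises to a double bond, N9-C3 rises to a double bond, and C6-N9 drops to a single bond. The changed group sits directly on a reacting atom, C3, which loses its bond to C7. Each product is an open-chain imine: C3 is doubly bonded to N9, and N9 carries a vinyl group made up of C6 and C7.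

Both levels use one set of geometries, optimised at B3LYP-D3(BJ)/def2-SVP; electronic energy and the gas phase apply to every barrier here; for either member a barrier is the height above the reactant at its lowest located minimum; gaps of 1.0 kcal/mol or less are left uncalled. At B3LYP-D3(BJ)/def2-SVP the calculation gives 34.1 kcal/mol for the ethyl member and 32.8 kcal/mol for the 4-methylphenyl member; the gap is 1.3 kcal/mol, and the lower barrier is the 4-methylphenyl member's. The ethyl member comes to a barrier of 32.3 kcal/mol at B3LYP-D3(BJ)/def2-TZVP, the 4-methylphenyl member to one of 31.1 kcal/mol: the two lie 1.2 kcal/mol apart, and the 4-methylphenyl member has the lower barrier. From B3LYP-D3(BJ)/def2-SVP to B3LYP-D3(BJ)/def2-TZVP the ethyl member's barrier moves by -1.8 kcal/mol and the 4-methylphenyl member's by -1.7 kcal/mol; the 4-methylphenyl member's barrier less the ethyl member's makes a gap of -1.3 kcal/mol before the change and of -1.2 kcal/mol after, a move of 0.1 kcal/mol. For the 399 pairs counted in this class, which 336 reactions make up, by size, the median move is 1.3 kcal/mol for a barrier and 0.3 kcal/mol for a gap, and eight gaps of ten move by 1.0 kcal/mol or less; counted over the 266 pairs whose gap is called at B3LYP-D3(BJ)/def2-SVP: the same order at B3LYP-D3(BJ)/def2-TZVP in 243, the other order in none, too close to call in 23; the count takes in this pair too. When a further pair of the class is taken up, the gap at B3LYP-D3(BJ)/def2-SVP carries over to B3LYP-D3(BJ)/def2-TZVP as it is, within 1.0 kcal/mol in eight cases of ten; the barriers themselves move at least twice as far: 1.3 kcal/mol in the median against 0.3 kcal/mol; these numbers are on the change of level alone, not on how true either level is. With 0.1 kcal/mol, the move of this pair's gap lies within the allowance of 1.0 kcal/mol; the pair's order holds: the 4-methylphenyl member has the lower barrier at B3LYP-D3(BJ)/def2-SVP and at B3LYP-D3(BJ)/def2-TZVP.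

How often such an estimate holds was counted on some computed cases of the class; for further cases it may hold less often.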